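How high is the barrier that this ring must climb to leave its chair? The answer begins at the drawing.

`CN(C(c1ccc(cc1)F)=O)[CH2:8][C@H:6]1[N:1]([C:3](c2ccccc2-c2ccccc2)=[O:9])[CH2:2][CH2:4][CH2:7][CH2:5]1`

The moving part is the ring itself, which runs from C6 through C5, C7, C4 and C2 to N1, and N1 is bonded back to C6. Only hydrogens sit on C2, C4, C7 and C5. N1 carries the carbonyl carbon C3, and C3 bears a biphenyl group through a benzene ring whose neighbouring carbon holds a phenyl ring. C6 carries C8, the arm that leads to a methylated amide with a fluorophenyl group. What happens here is a piperidine ring moving out of its chair. The chair is the one in which C8 on C6 is axial. A chair with an axial group need not be the lower of the ring's two chairs. The two minima are a chair and a twist-boat. Energies and structures stem from a neural network potential, OrbMol v2.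

The forecaster, shown only the drawing and the motion, took the chair with C8 axial as the comfortable arrangement, reasoning that the amide at N1 flattened the nitrogen and that an equatorial C8 would clash with the carbonyl unit. Leaving the chair meant forcing the torsions around C5, C7 and C4 through eclipsing, as in a plain ring of this size. The forecaster judged that the planar nitrogen had already prepaid part of that cost, which pulled down both the barrier and the end point. The twist-boat could also keep C8 pseudo-axial, with the amide strain still relieved. Against this stood the folded stacking of the biphenyl group on the ring or on the fluorophenyl group, whose dispersion the twisted form might lose. The forecaster therefore settled on a barrier a little below that of the plain ring and an end point some way above the start.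

The calculation then took over from the forecast. The potential stands in for ωB97M-V with def2-TZVPD. In the chair the ring's puckering amplitude is 0.52 Å, at the saddle point 0.57 Å, in the twist-boat 0.69 Å. The twist about N1-C3 (zero when flat) is about 10° in the transition state. The measure is gas-phase electronic energy, from the starting form. The path passes a saddle point 8.3 kcal/mol above the start. The path was followed from one initial conformer. The forecast of 9.5 kcal/mol for the barrier turned out 1.2 kcal/mol too high. The step ends 2.6 kcal/mol above its start. The guess of 4.2 kcal/mol for the end minus the start turned out 1.6 kcal/mol too high. The twist-boat faces 5.7 kcal/mol for the reverse step. The step stops short of the opposite chair, which was not calculated.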